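In `CCC[C:7]1=[C:3](C)[CH2:8][CH:11]=[CH:6][CH2:10]1>>CCC[c:7]1[c:3](C)[cH:8][cH:11][cH:6][cH:10]1.[H][H]`, the bond H8-H10 has to be made, and the bonds H8-C8 and C10-H10 have to be broken. As drawn, from left to right, this step is a loss of dihydrogen from a cyclohexa-1,4-diene to an arene. The reactant is a single six-membered carbon ring, read round as C7, C3, C8, C11, C6 and C10. It carries two ring double bonds, C3-C7 and C6-C11, separated on one side by the methylene carbon C8 and on the other by the methylene carbon C10. Each of these two carbons holds two hydrogens, and one of each pair leaves: H8 from C8, H10 from C10. C8 has C3 and C11 as ring neighbours, and C10 has C7 and C6. A methyl group stands on C3 and a propyl group on C7, while C6 and C11 hold one hydrogen each. Two molecules stand on the product side. One is the arene `CCC[c:7]1[cH:10][cH:6][cH:11][cH:8][c:3]1C`, a benzene ring in which C8 and C10 hold one hydrogen each. The other is dihydrogen, `[H][H]`, made of H8 and H10. The ring bonds C8-C3, C8-C11, C7-C10 and C10-C6, single as drawn in the reactant, gain double-bond character in the benzene ring. The geometries come from B3LYP-D3(BJ)/def2-SVP and stay the same at both levels; electronic energies in the gas phase are used throughout; reaction energies are differences between the separate, relaxed molecules of the two sides. This step's reaction energy is -3.8 kcal/mol at B3LYP/def2-SVP and -1.6 kcal/mol at B3LYP-D3(BJ)/def2-SVP; the shift is +2.2 kcal/mol. Among the 117 steps counted for this class, the median shift is +1.3 kcal/mol, with eight of ten between +1.2 kcal/mol and +1.9 kcal/mol; among those counted, this step lies over that span. With a further step of this class in hand, add 1.3 kcal/mol to its reaction energy at B3LYP/def2-SVP to estimate the one at B3LYP-D3(BJ)/def2-SVP, allowing 0.6 kcal/mol, as far as that span reaches from the median; what the margin covers is the shift's spread among the counted steps, not the error of either level. On this step: -3.8 kcal/mol plus 1.3 kcal/mol gives -2.5 kcal/mol; at B3LYP-D3(BJ)/def2-SVP the calculation gives -1.6 kcal/mol, a gap of 0.9 kcal/mol, outside the margin.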